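What sits on the reacting atoms, as drawn? The reaction is `O=[N+]([O-])c1ccc([C:4]#[CH:3])cc1.C1CO[BH:1]O1>>O=[N+]([O-])c1ccc(/[CH:4]=[CH:3]/[B:1]2OCCO2)cc1`.

As drawn, from left to right, this step is a hydroboration of an alkyne by a free monomeric borane, boron and hydrogen adding to one side over four centres.

What is the alkyne? In `[CH:3]#[C:4]c1ccc([N+](=O)[O-])cc1`, the triple bond C3-C4 stands at the end of a carbon chain of two atoms. C3 is the terminal carbon and bears one hydrogen. C4 bears no hydrogen and is bonded directly to a benzene ring. A nitro group stands on the ring carbon para to C4, with a formal plus charge on its nitrogen and a formal minus charge on one oxygen.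

What is the borane? The molecule `[BH:1]1OCCO1` is a five-membered ring of one boron, two oxygens and two methylene carbons, the two carbons being joined to each other. Its boron, B1, has three neighbours: the two ring oxygens and the hydrogen H1.

Which bonds change? B1-H1 breaks, and the new bonds are C3-B1 and C4-H1.

What does each reacting atom bear in the product? In `O=[N+]([O-])c1ccc(/[CH:4]=[CH:3]/[B:1]2OCCO2)cc1`, C3 bears B1 and its own hydrogen, and C4 bears the former H1 and the benzene ring. C3-C4, triple in the alkyne, is a double bond here, and the benzene ring and the boron ring stand trans across it.

How high is the barrier to this step?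

On geometries from B3LYP-D3(BJ)/def2-SVP throughout: electronic energies in the gas phase, with barriers from the separated molecules. From B3LYP/def2-SVP to B3LYP-D3(BJ)/def2-SVP this step's barrier goes from 39.1 kcal/mol to 33.7 kcal/mol: by -5.4 kcal/mol. The median move among 126 steps of its class computed alike is -6.3 kcal/mol; between -8.4 kcal/mol and -5.3 kcal/mol fall eight of ten moves: this step lies inside that span. What carries over to a next step computed alike is the barrier at B3LYP/def2-SVP plus the class's median, with an allowance of 2.1 kcal/mol, as an estimate of the barrier at B3LYP-D3(BJ)/def2-SVP: of the steps counted, eight of ten or more bear that out. Taken as it is, this step's barrier at B3LYP/def2-SVP misses the one at B3LYP-D3(BJ)/def2-SVP by 5.4 kcal/mol; the sum with the median, 32.8 kcal/mol, is 0.9 kcal/mol off, within the allowance. This step is one of the 126 steps counted.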